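The forecaster thought first of a four-centre addition when it saw the two molecules. The structures are `C/[CH:1]=[CH:7]/C` and `N[C:2](=[O:3])O`, and the product `C[C@@H:7]1[O:3][C@@:2](N)(O)[C@H:1]1C` holds a ring of four atoms. As drawn, C1-C2 forms and C7-O3 forms, while C7-C1 drops to a single bond and C2-O3 drops to a single bond. To fix the names, partner A is `C/[CH:1]=[CH:7]/C`, which bears C1 and C7, and partner B is `N[C:2](=[O:3])O`, which bears C2 and O3.

What shape would the saddle point take? The forecaster reasoned that an addition of this kind is disfavoured by orbital symmetry, and it reasoned that the four reacting atoms would therefore not form a symmetric square. It expected one new bond to be well developed while the other would still be long. The forecaster judged C2 to be the electrophilic end despite the amino and hydroxy groups on it. It pictured C1 as the nucleophilic carbon. C1-C2 was therefore expected to be the tighter contact, and C7-O3 was expected to be the longer one, with the oxygen lone pair reaching for the other alkene carbon.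

How high would the climb be? The forecaster argued that the bonding changes are large and hampered by symmetry, so it expected a high barrier. It thought that the methyl groups of the alkene and the two groups on C2 would add to the cost. It also thought that the amino group would make C2 a poorer electrophile.

Where on the path would the saddle point lie? The forecaster assumed a driving force that would be small. It pictured one bond largely made and the other still long. From these two thoughts it concluded that the transition state would be central.

Now to the optimised structure, and the carbon-carbon contact opens the account. The saddle point has a C1-C2 distance of 1.96 Å at the transition state, against a C1-C2 distance of 1.56 Å at the product end of the path. The blind forecast of 2.02 Å for C1-C2 at the transition state came out 0.06 Å too long, which counts as a hit.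

The carbon-oxygen contact is the next question. The calculation finds a C7-O3 distance of 2.00 Å, and the closed ring has a C7-O3 distance of 1.45 Å at the product end of the path. On this length, the blind forecast of 2.25 Å for C7-O3 at the transition state came out 0.25 Å too long.

What moves at the saddle point? The structure carries a single imaginary frequency of 983i cm-1. Within that motion, of the stretching of the two forming bonds in the imaginary mode, C1-C2 makes up 68%.

What does it cost to get there? For the energies, the level is ωB97M-V/def2-TZVP//B3LYP-D3(BJ)/def2-SVP in the gas phase and the energies are given in electronic energy, unless something else is named; a barrier is counted from the separated molecules. Bending the two molecules into shape has its own price, and the electronic distortion energy of partner A at B3LYP-D3(BJ)/def2-SVP in the gas phase, 12.1 kcal/mol, is smaller than that of partner B, 33.1 kcal/mol. Between the bent molecules there is an electronic interaction energy of 15.9 kcal/mol between the two distorted partners at the transition state at B3LYP-D3(BJ)/def2-SVP in the gas phase. At the level of the geometry the climb comes out as a barrier of 61.2 kcal/mol in electronic energy above the separated molecules at B3LYP-D3(BJ)/def2-SVP in the gas phase. The refined energy yields a barrier of 62.7 kcal/mol in electronic energy above the separated molecules at ωB97M-V/def2-TZVP//B3LYP-D3(BJ)/def2-SVP in the gas phase. Concerning this height, the blind forecast of 48.0 kcal/mol for the barrier in electronic energy above the separated molecules at ωB97M-V/def2-TZVP//B3LYP-D3(BJ)/def2-SVP in the gas phase came out 14.7 kcal/mol too low.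

Which way does charge flow between the two? For what comes next, the charges are IAO charges and the bond orders are of Wiberg's kind, in the IAO basis, at B3LYP-D3(BJ)/def2-SVP. Across the forming ring, partner A has given up 0.20 e of charge at the transition state. On the alkene, C7 carries -0.12 e on C7 at the reactant end of the path and 0.12 e on C7 at the transition state. The frontier orbitals can be set beside this: the gap from the HOMO of partner A to the LUMO of partner B at B3LYP-D3(BJ)/def2-SVP, 7.8 eV, is smaller than the gap from the HOMO of partner B to the LUMO of partner A at B3LYP-D3(BJ)/def2-SVP, 8.2 eV.

How far have the bonds come at the saddle point? In the bond orders, C1-C2 has covered 47% of the way to its product bond order at the transition state, and C7-O3 has covered 32% of the way to its product bond order. The two old double bonds show a C7-C1 bond order of 1.24 and a C2-O3 bond order of 1.19. Over the pair of new bonds, the two forming bonds have made 40% of their change in bond order on average. As to the course of the path, along the path the bonds change in one stage. With regard to the place of the saddle point, the blind forecast that the transition state would be central does not hold: the transition state is early.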